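In `CS(=O)(=O)[N:3]=[N+:6]=[N-:5].CNC(=O)[CH:7]=[CH2:2]>>CNC(=O)[C@H:7]1[N:3](S(C)(=O)=O)[N:6]=[N:5][CH2:2]1` the bonds to make are N3-C7 and N5-C2. Nothing is drawn as breaking outright, but N3-N6 drops to a single bond and C7-C2 drops to a single bond. Reading the partners: N3 carries the methylsulfonyl group, N6 stands between N3 and N5, C7 bears the amide carbonyl and C2 is the methylene end. C7 joins N3 and C2 joins N5, so the sulfonyl group and the amide group end up on neighbouring ring atoms.

As drawn, from left to right, this step is a 1,3-dipolar cycloaddition of an azide to an alkene.

Note to self on where the structures come from: the saddle point and the minima on both sides were optimised at B3LYP-D3(BJ)/def2-SVP, and every other level is a single point on those structures. At the saddle point the reacting atoms form a ring of five atoms. The shape is s-cis: the oxygen of the non-reacting carbonyl group on C7 is on the same side of its bond to C7 as the double bond C7-C2.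

Open questions: how high is this saddle point at the level that located it, and what number does each single point put on it? For these notes, energies are given in electronic energy at B3LYP-D3(BJ)/def2-SVP in the gas phase and a barrier is counted from the separated molecules, unless something else is named. The calculation finds a 5.8 kcal/mol barrier in electronic energy above the separated molecules at B3LYP-D3(BJ)/def2-SVP in the gas phase. The first single point comes out with a 15.9 kcal/mol barrier in electronic energy above the separated molecules at B3LYP/def2-SVP//B3LYP-D3(BJ)/def2-SVP in the gas phase. The second brings an 11.8 kcal/mol barrier in electronic energy above the separated molecules at M06-2X/6-311+G(d,p)//B3LYP-D3(BJ)/def2-SVP in the gas phase.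

Now the other end of the path, the product `CNC(=O)[C@@H:7]1[CH2:2][N:5]=[N:6][N:3]1S(C)(=O)=O`, whose ring holds N3, N6, N5, C2 and C7. How much energy separates the two sides? The geometry's own level assigns a reaction energy of -32.3 kcal/mol in electronic energy between the separate, relaxed molecules of the two sides at B3LYP-D3(BJ)/def2-SVP in the gas phase. The first single point yields a reaction energy of -24.0 kcal/mol in electronic energy between the separate, relaxed molecules of the two sides at B3LYP/def2-SVP//B3LYP-D3(BJ)/def2-SVP in the gas phase. The second yields a reaction energy of -35.1 kcal/mol in electronic energy between the separate, relaxed molecules of the two sides at M06-2X/6-311+G(d,p)//B3LYP-D3(BJ)/def2-SVP in the gas phase.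

Back to the barrier, for the gaps against the geometry's own level, in the same order. What does the dispersion term do to this saddle point? At B3LYP-D3(BJ)/def2-SVP, in electronic energy, the D3(BJ) dispersion term lowers the barrier, counted from the separated molecules, by 10.1 kcal/mol. And for the second single point, from B3LYP-D3(BJ)/def2-SVP to M06-2X/6-311+G(d,p)//B3LYP-D3(BJ)/def2-SVP the barrier, counted from the separated molecules, rises by 6.0 kcal/mol; both barriers are in electronic energy in the gas phase.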